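Let me start with what the forecaster had in hand. It could see the structures and the list of bonds that change. It could see no energy, no distance and no bond order from the calculation. I take the same seat and look at the drawing.

The step as drawn is `C[C:4]1(C)[C:7](=O)[O:3][C@@H:2]1C=O>>C[C:4](C)=[CH:2]C=O.O=[C:7]=[O:3]`.

As drawn, from left to right, this step is a loss of carbon dioxide from a beta-lactone ([2+2] cycloreversion to an alkene).

I read the reactant now. It holds a four-membered ring. The ring runs C2, O3, C7, C4 and back to C2. C7 carries a doubly bonded oxygen outside the ring. C2 carries the formyl group and one hydrogen. C4 carries two methyl groups. Two ring bonds break: C4-C7 and C2-O3. C4-C2 rises to a double bond. O3-C7 rises to a double bond, in the carbon dioxide that leaves.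

Now I follow the forecaster. The forecaster reasoned that this fragmentation should not come cheap. The forecaster pictured charge separating on the way up, with O3 pulling electron density and C2 taking on cationic character. The forecaster argued that the two methyl groups on C4 would push the ring toward fragmentation. The forecaster thought that the formyl group on C2 would raise the barrier, since it would work against that charge on the carbon losing its oxygen. It reasoned that some conjugation in the emerging unsaturated aldehyde should offset part of that penalty. It guessed a definite barrier from these opposing effects. The forecaster expected C2-O3 to be stretched farther than C4-C7, since C2-O3 should lead the motion. It guessed a definite distance for each of the two bonds. The forecaster pictured both breaking bonds partly gone at a transition state near the middle of the path.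

Now I turn to the calculation, one item at a time. I begin with the carbon-carbon bond. In the optimised structures I find a C4-C7 distance of 1.54 Å at the reactant end of the path and a C4-C7 distance of 1.79 Å at the transition state. The forecast of 1.95 Å for C4-C7 was 0.16 Å too long.

Next I go to the carbon-oxygen bond. The same path gives a C2-O3 distance of 1.45 Å at the reactant end of the path and a C2-O3 distance of 2.11 Å at the transition state. Here, the forecast of 2.10 Å for C2-O3 was 0.01 Å too short, which counts as a hit.

I want to know how far each bond has come, and for that I need a scale. By bond order is meant the Wiberg bond order in the IAO basis, by charge the IAO charge, at B3LYP-D3(BJ)/def2-SVP. The two breaking bonds stand at a bond order of 0.53 for C4-C7 at the transition state and a bond order of 0.22 for C2-O3. The two remaining ring bonds show a bond order of 1.24 for C4-C2 and a bond order of 1.44 for O3-C7. C4-C7 has covered 41% of the way to its product bond order, and C2-O3 has covered 76% of the way to its product bond order. The two breaking bonds have made 59% of their change in bond order on average. The calculation also reports a synchronicity of 0.70 at the transition state. The blind forecast that the transition state would be central holds: this is a central transition state.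

I commit to the sequence next. Along the path the bonds change in one stage, and along the path C2-O3 changes before C4-C7. One more check on the motion itself. The motion over the top carries a single imaginary frequency of 814i cm-1. Of the stretching of the two breaking bonds in the imaginary mode, C4-C7 makes up 73%.

Last comes the height of the climb. Energies are given in electronic energy at ωB97M-V/def2-TZVP//B3LYP-D3(BJ)/def2-SVP in the gas phase, unless something else is named, and a barrier is counted from the minimum at the reactant end of the path. Over the whole step I find a reaction energy in electronic energy between the minima at the two ends of the path at ωB97M-V/def2-TZVP//B3LYP-D3(BJ)/def2-SVP in the gas phase that comes to -17.0 kcal/mol. Next I ask what a continuum medium does. Going from the gas phase to the SMD (solvation model based on density) continuum model of acetonitrile at B3LYP-D3(BJ)/def2-SVP, in electronic energy, moves the barrier, counted from the reactant at its lowest located minimum, by 0.7 kcal/mol, which counts as about the same. Going from the gas phase to the SMD (solvation model based on density) continuum model of toluene at B3LYP-D3(BJ)/def2-SVP, in electronic energy, moves the barrier, counted from the reactant at its lowest located minimum, by 0.0 kcal/mol, which counts as about the same. Now the barrier itself, level by level. With the saddle point and the minima on both sides kept as optimised at B3LYP-D3(BJ)/def2-SVP, the barrier in electronic energy above the minimum at the reactant end of the path in the gas phase comes to 40.5 kcal/mol at B3LYP-D3(BJ)/def2-SVP, 40.0 kcal/mol at B3LYP-D3(BJ)/6-31G(d), 44.7 kcal/mol at PBE0-D3(BJ)/def2-TZVP, 48.3 kcal/mol at ωB97X-D/def2-SVP and 47.2 kcal/mol at ωB97M-V/def2-TZVP. The blind forecast of 40.0 kcal/mol for the barrier in electronic energy above the minimum at the reactant end of the path at ωB97M-V/def2-TZVP//B3LYP-D3(BJ)/def2-SVP in the gas phase was 7.2 kcal/mol too low.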